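`O=[C:6]1[CH2:3][C@H:4](C(F)(F)F)[CH2:5]1`

Bonds to make and break, by label: C3-C4, C5-C6, C3-C6 and C4-C5, all in `O=[C:6]1[CH2:3][C@H:4](C(F)(F)F)[CH2:5]1>>O=[C:6]=[CH2:3].FC(F)(F)[CH:4]=[CH2:5]`. As drawn, from left to right, this step is a [2+2] cycloreversion of a cyclobutanone to a ketene and an alkene.

Start with the reactant, `O=[C:6]1[CH2:3][CH:4](C(F)(F)F)[CH2:5]1`: a neutral four-membered ring of carbon atoms, running C6, C3, C4, C5 and back to C6. C6 is the carbonyl carbon, doubly bonded to the oxygen and carrying no hydrogen. C3 and C5 are the two methylene carbons bonded to it. C4 is the ring atom with no bond to C6: it is bonded to C3 and C5 and carries one hydrogen and the trifluoromethyl group. That puts the trifluoromethyl group directly on a reacting atom, while C3 and C5 carry hydrogens and C6 carries the oxygen. There are no formal charges anywhere in the molecule.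

Now the four ring bonds, which fall into two pairs. C3-C4 and C5-C6 share no atom, and both break. C3-C6 and C4-C5 also share no atom, and each is a single bond in the reactant. All four ring bonds change, and every ring atom is a reacting atom. Nothing new is made between atoms that were unbonded in the reactant. Each hydrogen stays on its carbon, the oxygen stays on C6 and the trifluoromethyl group stays on C4. One molecule gives two.

What is new: C3-C6 rises to a double bond, which gives the ketene `[CH2:3]=[C:6]=O`, where C6 now carries a double bond to the oxygen and a double bond to the methylene carbon C3. C4-C5 rises to a double bond, which gives the alkene `[CH2:5]=[CH:4]C(F)(F)F`, with the trifluoromethyl group and one hydrogen on C4 and a methylene end at C5.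

In this class one molecule passes through the saddle point; level, geometries and harmonic frequencies: B3LYP-D3(BJ)/def2-SVP; an ideal gas, 298.15 K, 1 atm; barriers count from the reactant at its lowest located minimum. Added here are the changes in zero-point energy and thermal enthalpy and the entropy term, which is minus the temperature times the change in entropy. This reaction's barrier: 57.7 kcal/mol in electronic energy, 55.5 kcal/mol in free energy; the correction is -2.2 kcal/mol. By itself the entropy term is -0.1 kcal/mol: on one molecule's way to the saddle point, translation and nearly all rotation stay as they were. 44 reactions of the class are counted: their median correction is -1.9 kcal/mol, and four of five run from -2.7 kcal/mol to -1.4 kcal/mol; here it lies inside that range. For a further reaction of the class: its electronic barrier less 1.9 kcal/mol, margin 0.8 kcal/mol: enough in at least four of five counted reactions. Here: 57.7 kcal/mol less 1.9 kcal/mol leaves 55.8 kcal/mol, against 55.5 kcal/mol computed: 0.3 kcal/mol apart, inside the margin.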